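A: Take `F[C:5](COC/[CH:4]=[CH:1]/[CH:9]=[CH2:8])=[CH2:7]>>F[C@:5]12COC[C@@H:4]1[CH:1]=[CH:9][CH2:8][CH2:7]2`. C5 carries the fluorine and C7 is its methylene end. C8 is the methylene end of the other unit, and C4 bears the chain that runs through the ether oxygen to C5.

B: What does that make of the step?

A: The step drawn here, read from left to right, is an intramolecular Diels-Alder reaction.

B: Which bonds change?

A: C4-C5 and C8-C7 form. C9-C1 rises to a double bond, while C8-C9, C1-C4 and C7-C5 each drop to a single bond. The product holds a five-membered ring with the oxygen and a six-membered ring with the remaining double bond. The saddle point in question is trans at the ring fusion.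

B: What would one expect from the structures alone?

A: The forecaster reasoned that one fluorine would perturb the orbitals only mildly. The forecaster thought the short chain would let the two ends meet only at some cost. The forecaster thought a trans arrangement would be more twisted and would cost extra. The forecaster therefore expected a raised barrier.

B: And the overall energy?

A: The forecaster expected a release of energy from turning two pi bonds into two sigma bonds. The forecaster expected the fluorine's move onto a saturated carbon to add a little. The forecaster expected the trans-fused rings to trim that release.

B: Now the climb itself.

A: Here the level is ωB97M-V/def2-TZVP//B3LYP-D3(BJ)/def2-SVP in the gas phase, energies are told in electronic energy and a barrier is measured from the reactant at its lowest located minimum, save where something else is named. The calculation finds a barrier of 26.9 kcal/mol in electronic energy above the reactant at its lowest located minimum at ωB97M-V/def2-TZVP//B3LYP-D3(BJ)/def2-SVP in the gas phase. The blind forecast of 27.0 kcal/mol for the barrier in electronic energy above the reactant at its lowest located minimum at ωB97M-V/def2-TZVP//B3LYP-D3(BJ)/def2-SVP in the gas phase lies 0.1 kcal/mol over the calculated value and counts as a hit.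

B: What is zero-point energy, before we go on?

A: It is the vibrational energy that a molecule keeps even at absolute zero. With it included, the step has a barrier of 27.5 kcal/mol in electronic energy with zero-point energy above the reactant at its lowest located minimum at ωB97M-V/def2-TZVP//B3LYP-D3(BJ)/def2-SVP in the gas phase. Enthalpy brings a barrier of 26.3 kcal/mol in enthalpy above the reactant at its lowest located minimum at ωB97M-V/def2-TZVP//B3LYP-D3(BJ)/def2-SVP in the gas phase. Free energy brings a barrier of 30.3 kcal/mol in free energy (harmonic, 1 atm) above the reactant at its lowest located minimum at ωB97M-V/def2-TZVP//B3LYP-D3(BJ)/def2-SVP in the gas phase. A separate treatment of the low modes brings a barrier of 29.5 kcal/mol in free energy (low modes after Grimme, 1 atm) above the reactant at its lowest located minimum at ωB97M-V/def2-TZVP//B3LYP-D3(BJ)/def2-SVP in the gas phase.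

B: And the standard state?

A: The harmonic route there comes to a barrier of 30.3 kcal/mol in free energy (harmonic, 1 M) above the reactant at its lowest located minimum at ωB97M-V/def2-TZVP//B3LYP-D3(BJ)/def2-SVP in the gas phase. The low-mode route comes to a barrier of 29.5 kcal/mol in free energy (low modes after Grimme, 1 M) above the reactant at its lowest located minimum at ωB97M-V/def2-TZVP//B3LYP-D3(BJ)/def2-SVP in the gas phase.

B: What about other levels on the same geometries?

A: Side by side, with the saddle point and the minima on both sides kept as optimised at B3LYP-D3(BJ)/def2-SVP, the barrier in electronic energy above the reactant at its lowest located minimum in the gas phase comes to 23.2 kcal/mol at B3LYP-D3(BJ)/def2-SVP, 28.1 kcal/mol at B3LYP/6-31G(d), 26.9 kcal/mol at M06-2X/def2-TZVP, 21.1 kcal/mol at PBE0-D3(BJ)/def2-SVP and 26.9 kcal/mol at ωB97M-V/def2-TZVP. Taking each in turn, in electronic energy in the gas phase, the change from B3LYP-D3(BJ)/def2-SVP to B3LYP/6-31G(d)//B3LYP-D3(BJ)/def2-SVP raises the barrier, counted from the reactant at its lowest located minimum, by 4.9 kcal/mol. Next, in electronic energy in the gas phase, the change from B3LYP-D3(BJ)/def2-SVP to M06-2X/def2-TZVP//B3LYP-D3(BJ)/def2-SVP raises the barrier, counted from the reactant at its lowest located minimum, by 3.7 kcal/mol. Finally, in electronic energy in the gas phase, the change from B3LYP-D3(BJ)/def2-SVP to PBE0-D3(BJ)/def2-SVP//B3LYP-D3(BJ)/def2-SVP lowers the barrier, counted from the reactant at its lowest located minimum, by 2.1 kcal/mol.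

B: And a solvent?

A: Start with the polar medium: at B3LYP-D3(BJ)/def2-SVP, in electronic energy, a conductor-like polarizable continuum model of acetonitrile in place of the gas phase moves the barrier, counted from the reactant at its lowest located minimum, by 0.7 kcal/mol: the two values count as about the same. For toluene, at B3LYP-D3(BJ)/def2-SVP, in electronic energy, a conductor-like polarizable continuum model of toluene in place of the gas phase moves the barrier, counted from the reactant at its lowest located minimum, by 0.4 kcal/mol: the two values count as about the same. With the other model, at B3LYP-D3(BJ)/def2-SVP, in electronic energy, the SMD (solvation model based on density) continuum model of toluene in place of the gas phase moves the barrier, counted from the reactant at its lowest located minimum, by 0.5 kcal/mol: the two values count as about the same.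

B: Where does the step lead?

A: The calculation reaches a reaction energy of -38.1 kcal/mol in electronic energy between the reactant and the product, each at its lowest located minimum at ωB97M-V/def2-TZVP//B3LYP-D3(BJ)/def2-SVP in the gas phase. The blind forecast of -34.0 kcal/mol for the reaction energy in electronic energy between the reactant and the product, each at its lowest located minimum at ωB97M-V/def2-TZVP//B3LYP-D3(BJ)/def2-SVP in the gas phase lies 4.1 kcal/mol over the calculated value. The path has a reaction energy of -41.9 kcal/mol in electronic energy between the minima at the two ends of the path at ωB97M-V/def2-TZVP//B3LYP-D3(BJ)/def2-SVP in the gas phase. It also has a reaction energy of -37.8 kcal/mol in electronic energy between the minima at the two ends of the path at B3LYP-D3(BJ)/def2-SVP in the gas phase.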